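In the step `C[C:7](O)([OH:2])[O:8][CH:4]=O>>C[C:7](O)=[O:8].O=[CH:4][OH:2]`, the bonds to be made and broken run between four labelled atoms: C4-O2 forms, C4-O8 breaks, C7-O2 breaks, and C7-O8 rises to a double bond. The steps of its class are taken from two public data sets and computed anew: those in which the same pattern of bonds between the same elements forms, breaks and changes in order.

The reactant, `C[C:7](O)([OH:2])[O:8][CH:4]=O`, is 1,1-dihydroxyethyl formate, the monoformate ester of a geminal triol. C7 is a saturated carbon that bears a methyl group, an unlabelled hydroxyl group, the hydroxyl oxygen O2 and the bridging oxygen O8. O8 links C7 to C4, the formyl carbon, which bears one hydrogen and a doubly bonded oxygen without a label. O2 and C4 are unbonded in the reactant, and three bonds separate them along the chain through C7 and O8. The step carries O2, with its hydrogen, from C7 to C4. The methyl group and the unlabelled hydroxyl group stay on C7, and the hydrogen and the doubly bonded oxygen stay on C4. As drawn, no hydrogen passes from one atom to another. At the saddle point, the reacting atoms C4, O2, C7 and O8 form a ring of four atoms. One molecule gives two: the new C4-O2 bond makes C4 the carbon of formic acid, `O=[CH:4][OH:2]`, with a hydroxyl group in the place of O8, and the new double bond to O8 makes C7 the carboxyl carbon of acetic acid, `C[C:7](O)=[O:8]`, bearing the methyl group, the unlabelled hydroxyl group and O8.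

Counted from the minimum at the reactant end of the path: electronic energies, gas phase, geometries from B3LYP-D3(BJ)/def2-SVP throughout. The barrier of this step: 48.1 kcal/mol at M06-2X/def2-TZVP; 44.9 kcal/mol at ωB97M-V/def2-TZVP; the move, -3.2 kcal/mol. For that change the class's median is -3.6 kcal/mol over 112 steps computed alike; eight of ten lie between -5.0 kcal/mol and -2.8 kcal/mol; this step lies inside that span. For a next step of this class computed alike: add the class's median to the barrier at M06-2X/def2-TZVP and allow for 1.4 kcal/mol: in eight of ten or more of these steps the sum lay that near the barrier at ωB97M-V/def2-TZVP. This step's own sum, 44.5 kcal/mol, misses its barrier at ωB97M-V/def2-TZVP by 0.4 kcal/mol: within the allowance; taken as it is, the barrier at M06-2X/def2-TZVP misses that at ωB97M-V/def2-TZVP by 3.2 kcal/mol; this step is one of the 112 steps counted.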